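Groups at the reacting atoms, read straight off the drawing: `[OH+]=[C:8]([CH:5]=[CH2:7])[C:6](c1ccco1)=[CH2:2]>>O[C:8]1=[C:6](c2ccco2)[CH2:2][CH2:7][CH+:5]1`. The step drawn here, read from left to right, is a Nazarov cyclisation.

C8 carries the oxygen, drawn as a protonated carbonyl with the positive formal charge on that oxygen, and it has one carbon neighbour on each side, C5 and C6. C5 bears one hydrogen and is double-bonded to the terminal methylene C7, which makes a vinyl group on C8. C6 is the substituted side: it bears a furan ring, attached through the furan carbon next to the ring oxygen, and it is double-bonded to the terminal methylene C2. Read as a chain, the reactant is five carbons in a row, C7, C5, C8, C6, C2, with a carbon-carbon double bond at each end and the oxygen on C8. Beyond that oxygen, the furan ring is the one substituent on the chain; C2, C5 and C7 bear hydrogens alone.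

The two chain ends, C7 and C2, are the atoms that must bond. C7-C2 forms, the one new bond between carbons in this step. C7-C5 drops to a single bond. C6-C2 drops to a single bond. The product `O[C:8]1=[C:6](c2ccco2)[CH2:2][CH2:7][CH+:5]1` has a new five-membered carbocycle holding C8, C6, C2, C7 and C5, with C2 and C7 as ring methylene groups. C8 now bears a hydroxyl group and a double bond to C6, C6 keeps the furan ring, and C5 bears one hydrogen and the positive formal charge.

B3LYP-D3(BJ)/def2-SVP, gas phase, for energies, geometries and harmonic frequencies alike; in this class one molecule passes through the saddle point, and both barriers count from the reactant at its lowest located minimum. Vibrations keep half a quantum each even at absolute zero: the zero-point energy; its change on the way to the saddle point goes into the barrier. A correction of -0.5 kcal/mol leads from 14.9 kcal/mol in electronic energy to 14.4 kcal/mol with zero-point energy. Over 133 counted reactions of the class: a median of -0.8 kcal/mol, -1.0 kcal/mol to -0.5 kcal/mol for four in five. What to try on a further reaction of the class: take off 0.8 kcal/mol, allow a margin of 0.3 kcal/mol; at least four cases in five stayed inside that. What the median correction gives here, 14.1 kcal/mol, misses the computed 14.4 kcal/mol by 0.3 kcal/mol: inside the margin.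

How often such an estimate holds was counted on some computed cases of the class; for further cases it may hold less often.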